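Take nothing on trust and start with the step as drawn: `C[C:9](C#N)=[N+:8]=[N-:6].CCN(C)[C:7]#[N:1]>>CCN(C)[C:7]1=[N:1][N:6]=[N:8][C@:9]1(C)C#N`. What sits at the reacting atoms? On the left, C9 carries a methyl group and a cyano group and is doubly bonded to N8, which bears a formal positive charge and is doubly bonded to the terminal N6, which bears a formal negative charge. In the partner, C7 is triply bonded to N1 and carries an amino nitrogen with one ethyl and one methyl group. As drawn, from left to right, this step is a 1,3-dipolar cycloaddition of a diazo compound to a cyano group.

What must happen can also be read from the drawing. Two bonds form, C9-C7 and N6-N1, and a ring of five atoms closes: C7, N1, N6, N8 and C9. C9-N8 drops to a single bond, and C7-N1 drops to a double bond. The drawing ends there. How high is the saddle point on the way to that ring, and above what? Does the number survive a change of level? Where does the path end?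

A height means nothing until its zero and its kind of energy are named. Here, unless something else is named, an energy here is an electronic energy at ωB97M-V/def2-TZVP on geometries from B3LYP-D3(BJ)/def2-SVP in the gas phase and a barrier is counted from the separated molecules. The calculation arrives at a 23.1 kcal/mol barrier above the separated molecules, in electronic energy at ωB97M-V/def2-TZVP//B3LYP-D3(BJ)/def2-SVP in the gas phase.

Is that number the barrier, or one barrier among several? The test is to keep the geometries and change the level. The barrier in electronic energy above the separated molecules in the gas phase, always with the saddle point and the minima on both sides as optimised at B3LYP-D3(BJ)/def2-SVP, comes to 20.2 kcal/mol at B3LYP-D3(BJ)/def2-SVP, 25.6 kcal/mol at M06-2X/def2-TZVP, 19.8 kcal/mol at PBE0-D3(BJ)/def2-SVP and 23.1 kcal/mol at ωB97M-V/def2-TZVP. How far does each value stand from the level that produced the geometries? Going from B3LYP-D3(BJ)/def2-SVP to M06-2X/def2-TZVP//B3LYP-D3(BJ)/def2-SVP, in electronic energy in the gas phase, raises the barrier, counted from the separated molecules, by 5.4 kcal/mol. Likewise, going from B3LYP-D3(BJ)/def2-SVP to PBE0-D3(BJ)/def2-SVP//B3LYP-D3(BJ)/def2-SVP, in electronic energy in the gas phase, moves the barrier, counted from the separated molecules, by 0.4 kcal/mol: the two values count as about the same.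

One question remains: where does the path end, once the ring stands? The step has a reaction energy that comes to -15.5 kcal/mol between the minima at the two ends of the path, in electronic energy at ωB97M-V/def2-TZVP//B3LYP-D3(BJ)/def2-SVP in the gas phase. It also has a reaction energy that comes to -9.8 kcal/mol between the minima at the two ends of the path, in electronic energy at B3LYP-D3(BJ)/def2-SVP in the gas phase.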